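What could the forecaster see? It had the two structures, the bonds that change and the question being asked; it had no number from the calculation. So every claim about this step must be tested against what can be read from the drawing, and the drawing is this: `CCC[C:7](=[O:5])/[CH:1]=[CH:8]\[O:2][C:9](C)=O>>CCC/[C:7]([O:5][C:9](C)=O)=[CH:1]/[CH:8]=[O:2]`.

As drawn, from left to right, this step is a 1,5-shift of an acyl group between the two oxygens of an enol ester of a 1,3-dicarbonyl compound.

Read from the left, the acetyl carbon C9 is bonded to O2, and O2 sits on C8. C8 carries a double bond to C1, C1 is joined to C7, and C7 is a ketone carbon that bears O5 and the propyl chain. On the right, C9 is bonded to O5, and C8 has become an aldehyde carbon. O5-C9 forms and O2-C9 breaks. C7-C1 rises to a double bond, and C8-O2 rises to a double bond. O5-C7 drops to a single bond, and C1-C8 drops to a single bond.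

What can be inferred from this alone? The forecaster reasoned that the two ends would be nearly equivalent, one carrying a propyl group and the other a hydrogen. It expected a central transition state, with C9 roughly symmetric between the two oxygens. The forecaster expected O5-C9 and O2-C9 to come out close to each other, with the forming bond marginally the shorter. The forecaster pictured a cyclic arrangement of O5, C7, C1, C8, O2 and C9. The conjugated bridge should bring the ketone oxygen toward C9 at an awkward angle. The methyl group on the acetyl unit should offer no stabilization at that centre. The gas phase should offer no stabilization of separated charge. The forecaster concluded that these features would push the barrier up.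

Those are claims, and each needs its own test. A stretched bond needs a yardstick, and the ends of the path supply an O2-C9 distance of 1.39 Å at the reactant end of the path and an O5-C9 distance of 1.39 Å at the product end of the path. In the optimised saddle point the forming bond shows an O5-C9 distance of 1.75 Å at the transition state. The forecast of 1.92 Å for O5-C9 came out 0.17 Å too long. The breaking bond comes with an O2-C9 distance of 1.76 Å. The forecast of 1.98 Å for O2-C9 came out 0.22 Å too long. Set side by side, O5-C9 at the transition state, 1.75 Å, and O2-C9, 1.76 Å, are about the same.

Distances alone leave open how far the bonding has moved, and bond orders are needed to settle that. By bond order is meant the Wiberg bond order in the IAO basis, by charge the IAO charge, at B3LYP-D3(BJ)/def2-SVP. The calculation has O5-C9 with a bond order of 0.47 at the transition state and O2-C9 with a bond order of 0.46. Along the carbon chain it has C7-C1 with a bond order of 1.33 and C1-C8 with a bond order of 1.40, and toward the outer oxygens the structure has O5-C7 with a bond order of 1.41 and C8-O2 with a bond order of 1.43. What do the two bonds at C9 amount to as progress? O5-C9 has covered 48% of the way to its product bond order, and O2-C9 has covered 53% of the way to its product bond order. On average the two forming and breaking bonds stand at 50% of their change in bond order. The blind forecast that the transition state would be central holds: the transition state is central.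

What happens to the charges on the atoms involved? The computed values place C9 with a charge of 0.55 e at the reactant end of the path, and next to that C9 with a charge of 0.55 e at the transition state. For the oxygen that gains the acyl group there is O5 with a charge of -0.43 e at the reactant end of the path, beside O5 with a charge of -0.39 e at the transition state. The oxygen that gives it up has O2 with a charge of -0.32 e at the reactant end of the path, beside O2 with a charge of -0.38 e at the transition state.

Energies remain, and they need a convention. Here, unless the sentence names something else, read every energy as enthalpy at ωB97X-D/def2-SVP on geometries from B3LYP-D3(BJ)/def2-SVP in the gas phase and every barrier as measured from the minimum at the reactant end of the path. How do the two ends of the path compare? The calculation places a reaction energy of 1.1 kcal/mol between the minima at the two ends of the path, in enthalpy at ωB97X-D/def2-SVP//B3LYP-D3(BJ)/def2-SVP in the gas phase. What lies between them? The path has a single stage.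

Does a surrounding medium alter the height of that pass? At B3LYP-D3(BJ)/def2-SVP, in electronic energy, a conductor-like polarizable continuum model of acetonitrile in place of the gas phase raises the barrier, counted from the reactant at its lowest located minimum, by 1.2 kcal/mol. With the other model, at B3LYP-D3(BJ)/def2-SVP, in electronic energy, the SMD (solvation model based on density) continuum model of acetonitrile in place of the gas phase moves the barrier, counted from the reactant at its lowest located minimum, by 0.5 kcal/mol: the two values count as about the same.

How high is the pass itself, and how much does the answer depend on the method? One set of structures, the saddle point and the minima on both sides as optimised at B3LYP-D3(BJ)/def2-SVP, gives a barrier in enthalpy above the minimum at the reactant end of the path in the gas phase of 11.5 kcal/mol at B3LYP-D3(BJ)/def2-SVP, 10.8 kcal/mol at B3LYP/6-31G(d), 16.1 kcal/mol at M06-2X/6-311+G(d,p), 16.2 kcal/mol at M06-2X/def2-TZVP and 14.4 kcal/mol at ωB97X-D/def2-SVP. The blind forecast of 32.0 kcal/mol for the barrier in enthalpy above the minimum at the reactant end of the path at ωB97X-D/def2-SVP//B3LYP-D3(BJ)/def2-SVP in the gas phase came out 17.6 kcal/mol too high.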